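The question is how high the barrier of the step `C[S:5][O:3][CH2:8][C:9]#[C:1]c1cccc(F)c1>>C[S@@:5](=[O:3])[C:1](c1cccc(F)c1)=[C:9]=[CH2:8]` stands and what its transition state looks like.

The forecaster reasoned that S5, O3, C8, C9 and C1 would close into a ring of five atoms at the transition state. The sulfur lone pair would reach for C1 while C8-O3 would start to break.

The step drawn here, read from left to right, is a [2,3]-sigmatropic rearrangement of a propargylic sulfenate to an allenyl sulfoxide.

Read off the drawing, sulfur in the starting material is bonded to its methyl group and to O3, O3 is bonded to the methylene carbon C8, and C9 and C1 form the alkyne that carries the meta-fluorophenyl group on C1. In the product sulfur keeps its methyl group and O3 and has gained C1. C1-S5 forms and C8-O3 breaks. O3-S5 rises to a double bond, C9-C8 rises to a double bond, and the triple bond C1-C9 becomes a double bond.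

The forecaster argued that the weak sulfur-oxygen single bond of the starting material would give way to a strong and highly polarized one in the product. That gain should be large. The forecaster inferred from it an early transition state, and it expected the barrier to stay down. The small methyl group on sulfur should let sulfur approach C1 at no cost. The meta-fluorophenyl group was thought to make C1 a little more receptive to the incoming sulfur, and that should help to keep the barrier down as well. In an early transition state C1-S5 should still be long, and C8-O3 should be stretched only moderately. The forecaster concluded with one figure for the barrier and one for each of these two distances.

What does the calculation find at the top of the path? It locates a transition state with a single imaginary frequency of 309i cm-1. C1-S5 makes up 20% of the stretching of the two forming and breaking bonds in the imaginary mode, and C8-O3 makes up 80% of the stretching of the two forming and breaking bonds in the imaginary mode.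

The ends of the path give the scale for the lengths, with C8-O3 measuring 1.43 Å at the reactant end of the path and C1-S5 measuring 1.87 Å at the product end of the path. For the new bond the calculation has C1-S5 measuring 2.29 Å at the transition state. The forecast of 2.40 Å for C1-S5 was 0.11 Å too long, which counts as a hit. For the breaking bond the optimised structure has C8-O3 measuring 1.88 Å. The forecast of 1.95 Å for C8-O3 was 0.07 Å too long, which counts as a hit.

How high is the step? Unless the sentence names something else, read every energy as enthalpy at ωB97M-V/def2-TZVP on geometries from B3LYP-D3(BJ)/def2-SVP in the gas phase and every barrier as measured from the minimum at the reactant end of the path. For the whole step the energy balance is a -3.1 kcal/mol reaction energy at ωB97M-V/def2-TZVP//B3LYP-D3(BJ)/def2-SVP in the gas phase, in enthalpy, between the minima at the two ends of the path. The climb comes out as a barrier of 20.1 kcal/mol at ωB97M-V/def2-TZVP//B3LYP-D3(BJ)/def2-SVP in the gas phase, in enthalpy, above the minimum at the reactant end of the path. The blind forecast of 13.0 kcal/mol for the barrier in enthalpy above the minimum at the reactant end of the path at ωB97M-V/def2-TZVP//B3LYP-D3(BJ)/def2-SVP in the gas phase was 7.1 kcal/mol too low.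

The charges and the bonds come next. Bond orders are Wiberg bond orders in the IAO basis and charges are IAO charges, at B3LYP-D3(BJ)/def2-SVP. Sulfur has 0.33 e on S5 at the reactant end of the path beside 0.70 e on S5 at the transition state. Oxygen has -0.50 e on O3 at the reactant end of the path beside -0.65 e on O3 at the transition state.

Around the ring stand a bond order of 1.42 for C9-C8, a bond order of 1.12 for O3-S5 and a bond order of 2.22 for C1-C9. The two bonds drawn as forming and breaking have a bond order of 0.41 for C1-S5 and a bond order of 0.48 for C8-O3.

How far have these two bonds come? C1-S5 has covered 52% of the way to its product bond order, and C8-O3 has covered 50% of the way to its product bond order. On average the two forming and breaking bonds stand at 51% of their change in bond order. That pair has a synchronicity of 0.97 at the transition state. At the transition state, C1-S5 and C8-O3 are about equally far along. Along the path the bonds change in one stage.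

On where the transition state lies along the path: the blind forecast that the transition state would be early does not hold: this is a central transition state.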